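Which bonds change in this step, between which labelled atoms, and what does each reacting atom bear in the product?

In the reaction as drawn, `c1ccc([C:2](=[O:9])[N-:1][N+:6]#[C:5]c2ccccn2)cc1>>c1ccc(-[c:2]2[o:9][c:5](-c3ccccn3)[n:6][n:1]2)cc1`, a phenyl group sits on C2 and a pyridine ring sits on C5, attached through the ring carbon next to the pyridine nitrogen. The step drawn here, read from left to right, is a ring closure of an N-acyl nitrile imine to a 1,3,4-oxadiazole.

The reactant is one open chain that joins these two rings: phenyl group, C2, N1, N6, C5, pyridine ring. C2 is a carbonyl carbon, double-bonded to O9 and single-bonded to N1. N1 carries a formal negative charge and has two neighbours, C2 and N6. N6 carries a formal positive charge and is joined to C5 by a triple bond. The two formal charges stand on adjacent nitrogens, and the molecule as a whole is neutral. O9 has one neighbour, C2, and C5 has two, N6 and the pyridine ring. O9 and C5 are the two ends of a run of five atoms: O9, C2, N1, N6, C5.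

One bond forms, C5-O9, and it closes the ring. No bond breaks as drawn, and the nitrogen-nitrogen bond stays in place. C2-O9 drops to a single bond. N1-C2 rises to a double bond. The triple bond C5-N6 becomes a double bond in the drawing of the product with alternating bonds.

The product is a neutral five-membered ring of C2, O9, C5, N6 and N1 with no formal charges, in which O9 now bears two carbons, C2 with its phenyl group and C5 with its pyridine ring.

Both barriers count from the reactant at its lowest located minimum, at B3LYP-D3(BJ)/def2-SVP in the gas phase, with geometries and harmonic frequencies of that level; in this class one molecule passes through the saddle point. Added here is the change in zero-point energy, the energy that a molecule's vibrations keep even at absolute zero. The barrier goes from 6.8 kcal/mol in electronic energy to 6.4 kcal/mol with zero-point energy: by -0.4 kcal/mol. In the 97 reactions counted for this class the median correction is -0.4 kcal/mol, four in five from -0.5 kcal/mol to -0.3 kcal/mol. For a further reaction of the class: its electronic barrier less 0.4 kcal/mol, margin 0.1 kcal/mol: enough in at least four of five counted reactions. Here: 6.4 kcal/mol with the median correction, 6.4 kcal/mol by the calculation: 0.0 kcal/mol apart, inside the margin.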